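Put yourself in the forecaster's seat, with nothing but two drawings in front of you. The forecaster thought at once of a ring expansion. Here is what the drawings hold: the reactant `C=[C:4]1NC(=O)[CH:8]1/[N:5]=[N:2]/C` is a four-membered ring with a methyl-capped azo group hanging from C8, and the product `C=[C:4]1NC(=O)[CH:8]=[N:5][N:2]1C` is a six-membered ring that has taken both nitrogens in. What has to happen? C4-C8 breaks, and N2-C4 forms. In the drawings the double bond between the two nitrogens becomes a single one, and a double bond appears between C8 and N5.

How did the reasoning go from there? The forecaster reasoned that opening the small ring should release energy, and that the step should therefore run strongly toward the product. It thought that the azo group next to C8 could take up electron density as the breaking bond stretches. The forecaster argued that a shift of this kind should be unfavourable as a smooth process, so that the new bond would trail the cleavage. To the forecaster this delay was the reason to expect a real cost in spite of the driving force. The forecaster pictured both changing bonds as long at the saddle point, with the new bond expected to be the longer of the two. On position, the forecaster judged that the driving force should pull the saddle point toward the reactant side while the cleavage should push it the other way, and it concluded that the result would be central.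

Now to the optimised saddle point, where the reacting atoms form a ring of four atoms. Start with the new bond: you find N2-C4 at 2.10 Å at the transition state, and it ends as N2-C4 at 1.40 Å at the product end of the path. The blind forecast of 2.25 Å for N2-C4 at the transition state is 0.15 Å longer than the calculated value and counts as a hit. What about the bond that opens the ring? It starts as C4-C8 at 1.53 Å at the reactant end of the path and reaches C4-C8 at 2.09 Å at the transition state. For this distance, the forecast of 2.15 Å for C4-C8 is 0.06 Å longer than the calculated value and counts as a hit.

How far have the two bonds come electronically? A word on definitions: the charges are IAO charges and the bond orders are of Wiberg's kind, in the IAO basis, at B3LYP-D3(BJ)/def2-SVP. The saddle point carries an N2-C4 bond order of 0.33 at the transition state and a C4-C8 bond order of 0.48. Counted as progress, N2-C4 has covered 31% of the way to its product bond order, while C4-C8 has covered 50% of the way to its product bond order. On average the two forming and breaking bonds stand at 41% of their change in bond order. Where on the path does that place the saddle point? The blind forecast that the transition state would be central holds: the transition state is central.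

That leaves the height of the climb. The convention is this: barriers are counted from the minimum at the reactant end of the path; unless something else is named they are given in electronic energy, in the gas phase, at ωB97M-V/def2-TZVP//B3LYP-D3(BJ)/def2-SVP. Across the three functionals, the barrier in electronic energy above the minimum at the reactant end of the path in the gas phase, always with the saddle point and the minima on both sides as optimised at B3LYP-D3(BJ)/def2-SVP, comes to 50.5 kcal/mol at B3LYP-D3(BJ)/def2-SVP, 56.7 kcal/mol at M06-2X/def2-TZVP and 56.7 kcal/mol at ωB97M-V/def2-TZVP. As to that last figure, the blind forecast of 28.0 kcal/mol for the barrier in electronic energy above the minimum at the reactant end of the path at ωB97M-V/def2-TZVP//B3LYP-D3(BJ)/def2-SVP in the gas phase lies 28.7 kcal/mol under the calculated value.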